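`COc1ccc(-[c:11]2[n:10][n:8][cH:3][n:7][n:6]2)cc1.CO[C:4]#[CH:2]>>COc1ccc([C@@:11]23[N:10]=[N:8][C@@H:3]([N:7]=[N:6]2)[CH:2]=[C:4]3OC)cc1`

`COc1ccc(-[c:11]2[n:10][n:8][cH:3][n:7][n:6]2)cc1.C[C:4]#[CH:2]>>COc1ccc([C@@:11]23[N:10]=[N:8][C@@H:3]([N:7]=[N:6]2)[CH:2]=[C:4]3C)cc1`

Each of the two reactions drawn here, read from left to right, is a Diels-Alder reaction of an azine with an alkyne.

Same in both: the azine, `COc1ccc(-[c:11]2[n:10][n:8][cH:3][n:7][n:6]2)cc1`, a tetrazine, meaning a six-membered ring of four nitrogens and two carbons, running C11, N10, N8, C3, N7, N6. C11 carries a para-methoxyphenyl group and C3 carries a hydrogen. That aryl group is identical in the two reactions. Also the same: the alkyne has a triple bond C4-C2, with a hydrogen on C2.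

Two bonds form in both members, C11-C4 and C3-C2, and no bond is drawn as breaking outright. The rest is reshuffling of bond orders as drawn. N6-N7 and N10-N8 each rise to a double bond. C11-N6, C11-N10, N7-C3 and N8-C3 each drop to a single bond. C4-C2 drops to a double bond.

The one change is the group on C4. The methoxy member uses `[CH:2]#[C:4]OC`, with the group bound to C4 through its oxygen. The methyl member uses `[CH:2]#[C:4]C`, with a methyl group there. C4 gains a bond in the reaction, and the varied group sits directly on it.

The products are `COc1ccc([C@:11]23[N:10]=[N:8][C@H:3]([CH:2]=[C:4]2OC)[N:7]=[N:6]3)cc1` for the methoxy member and `COc1ccc([C@:11]23[N:10]=[N:8][C@H:3]([CH:2]=[C:4]2C)[N:7]=[N:6]3)cc1` for the methyl member. Each is a bridged bicycle with C11 and C3 as bridgeheads and three two-atom bridges: N10-N8, N6-N7 and C4-C2. All four nitrogens remain in the product as drawn, and the varied group stays on C4, next to the aryl-bearing C11.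

Either member's barrier starts from the separated molecules; which barrier is the lower is said only for gaps over 1.0 kcal/mol; each structure is the one optimised at B3LYP-D3(BJ)/def2-SVP, whatever the level of its energy; all barriers here are electronic energies in the gas phase.

The methoxy member's barrier stands at 11.6 kcal/mol and the methyl member's at 13.9 kcal/mol at B3LYP-D3(BJ)/def2-SVP: the methoxy member has the lower barrier, by 2.3 kcal/mol.

For the methoxy member the barrier at ωB97M-V/def2-TZVP is 17.1 kcal/mol, for the methyl member it is 18.3 kcal/mol: the two lie 1.2 kcal/mol apart, and the methoxy member has the lower barrier.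

Set against B3LYP-D3(BJ)/def2-SVP, ωB97M-V/def2-TZVP moves the methoxy member's barrier by +5.5 kcal/mol and the methyl member's by +4.4 kcal/mol; the methyl member's barrier less the methoxy member's makes a gap of +2.3 kcal/mol before the change and of +1.2 kcal/mol after, a move of 1.1 kcal/mol.

Taking the counted pairs of the class together, 100 pairs of 84 reactions, 4.1 kcal/mol is the median size of a barrier's move and 0.5 kcal/mol that of a gap's; eight of ten gaps move by 1.2 kcal/mol or less; of the 46 pairs whose gap is called at B3LYP-D3(BJ)/def2-SVP, the order at ωB97M-V/def2-TZVP is the same in 39, the reverse in none and too close to call in 7; this pair is one of those counted.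

For a further pair of this class, carry the gap over from B3LYP-D3(BJ)/def2-SVP to ωB97M-V/def2-TZVP unchanged and allow 1.2 kcal/mol, which covers eight cases of ten; the barriers themselves move at least twice as far: 4.1 kcal/mol in the median against 0.5 kcal/mol; what is counted is what the change of level does to a pair's gap, not the error of either level.

With 1.1 kcal/mol, the move of this pair's gap lies within the allowance of 1.2 kcal/mol; and the order stands: the lower barrier is the methoxy member's at B3LYP-D3(BJ)/def2-SVP and at ωB97M-V/def2-TZVP.

How often such an estimate holds was counted on some computed cases of the class; for further cases it may hold less often.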